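`C[C:5]#[N+:9][N-:3][C:4](c1ccc(Br)cc1)=[O:6]`

Notes on the bonds to make and break, with the labels C5, N9, N3, C4 and O6 on the reacting atoms: `C[C:5]#[N+:9][N-:3][C:4](c1ccc(Br)cc1)=[O:6]>>C[c:5]1[n:9][n:3][c:4](-c2ccc(Br)cc2)[o:6]1`. As drawn, from left to right, this step is a ring closure of an N-acyl nitrile imine to a 1,3,4-oxadiazole. C5-O6 is the one new bond on the product side, and it closes the ring. No bond is gone outright; what else differs is bond order. On the left stands an open chain with two formal charges: C5 carries a methyl group and is triply bonded to N9, which bears the plus charge; N9 is singly bonded to N3, which bears the minus charge; N3 is singly bonded to C4, the carbonyl carbon; and C4 is double-bonded to O6 and also carries a para-bromophenyl group. The right side is one neutral molecule with a five-membered ring, and the formal charges are gone. In it, C5-N9 is drawn double, against the triple bond on the left. C4-O6 drops to a single bond, and N3-C4 rises to a double bond. O6 ends up bonded to both C5 and C4, and N9 and N3 are the two ring nitrogens. Electronic energies in the gas phase are used throughout; the geometries come from B3LYP-D3(BJ)/def2-SVP and stay the same at both levels; each reaction energy is taken between the reactant and the product, each at its lowest located minimum. At M06-2X/def2-TZVP this step's reaction energy is -36.4 kcal/mol; at ωB97M-V/def2-TZVP it is -39.5 kcal/mol; the shift is -3.1 kcal/mol. In this class, with 134 steps counted, the median shift is -3.3 kcal/mol, with eight of ten between -3.6 kcal/mol and -3.1 kcal/mol; among those counted, this step lies at the upper end of that span. With a further step of this class in hand, take 3.3 kcal/mol off its reaction energy at M06-2X/def2-TZVP to estimate the one at ωB97M-V/def2-TZVP, give or take 0.3 kcal/mol, as far as that span reaches from the median; what the margin covers is the shift's spread among the counted steps, not the error of either level. This step by the rule: -36.4 kcal/mol less 3.3 kcal/mol comes to -39.7 kcal/mol, against -39.5 kcal/mol at ωB97M-V/def2-TZVP, a gap of 0.2 kcal/mol, inside the margin.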